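In `C[c:4]1[n:1][n:3](-c2cccc(Cl)c2)[c:5](=O)[o:7]1>>C[C:4]#[N+:1][N-:3]c1cccc(Cl)c1.O=[C:5]=[O:7]`, two bonds have to break, C4-O7 and N3-C5, and no bond forms.

The step drawn here, read from left to right, is a loss of carbon dioxide from a 1,3,4-oxadiazol-2(3H)-one to a nitrile imine.

Which atoms make up the ring of the reactant? It is a five-membered ring that runs from C4 through N1, N3, C5 and O7 and closes back on C4.

What sits on those atoms? C4 bears a methyl group. N3 bears a phenyl ring with a chlorine meta to the point of attachment. C5 bears a carbonyl oxygen outside the ring, an atom without a label. N1 and O7 carry no substituent.

What do the two fragments look like? Breaking both bonds cuts the ring into two pieces. One piece is carbon dioxide, in which C5-O7 rises to a double bond and C5 has the carbonyl oxygen as its second partner. The other piece is the nitrile imine, a chain that runs from C4 through N1 to N3. C4-N1, drawn double in the ring, is drawn triple in this chain. N1 carries a positive formal charge and N3 a negative one.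

The barriers told here are electronic energies, all at B3LYP-D3(BJ)/def2-SVP; no structure was relaxed in a solvent model: each such model acts on the gas-phase geometries as they are; each barrier stands above the reactant at its lowest located minimum.

In a conductor-like polarizable continuum model of acetonitrile this step's barrier is 49.7 kcal/mol; in the SMD (solvation model based on density) continuum model of acetonitrile it is 49.9 kcal/mol; the shift with the change of model is +0.2 kcal/mol.

Across the 111 steps counted in this class, eight of ten shifts lie from +0.2 kcal/mol to +0.8 kcal/mol, around a median of +0.5 kcal/mol; this step belongs to those counted and lies at the lower edge of that span.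

With a further step of the class in view, the barrier in the SMD model of acetonitrile is estimated as the one in the conductor-like model of acetonitrile plus 0.5 kcal/mol; the margin on that is 0.3 kcal/mol (so far does the span reach from its median); the margin takes up the spread of the shift: how near a continuum model comes to a real solvent is another matter; at 0.3 kcal/mol the margin is over half of the median's 0.5 kcal/mol: the rule says which way the barrier shifts rather than how far.

Worked through for this step, 49.7 kcal/mol plus 0.5 kcal/mol equals 50.2 kcal/mol; in the SMD model of acetonitrile the calculation finds 49.9 kcal/mol; the two lie 0.3 kcal/mol apart, inside the margin; had nothing been added, only 0.2 kcal/mol would lie between the two: this step is served better without the rule.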